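In the ether `C[O:3][CH:9](C)[CH3:2]`, O3 carries a methyl group and C9. C9 holds one hydrogen, a methyl group and C2, the carbon of a second methyl group, and H2 is one of the three hydrogens on C2. In `N[CH:4]=[O:8]`, C4 holds one hydrogen and an amino group and is double-bonded to O8. The products are `[CH2:2]=[CH:9]C` and `C[O:3][CH:4](N)[OH:8]`. In `C[O:3][CH:4](N)[OH:8]`, C4 holds the amino group, one hydrogen, O3 and O8, and O8 carries the former H2. In `[CH2:2]=[CH:9]C`, C9 and C2 are joined by a double bond. Comparing the two sides, two bonds form, O3-C4 and H2-O8, and two break, C2-H2 and C9-O3. C4-O8 drops to a single bond and C9-C2 rises to a double bond. The methoxy group passes from C9 to C4, and H2 passes from C2 to O8. At the saddle point, the reacting atoms O3, C4, O8, H2, C2 and C9 form a ring of six atoms.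

The saddle point and the minima on both sides were optimised at B3LYP-D3(BJ)/def2-SVP in the gas phase. The levels B3LYP/def2-SVP and ωB97M-V/def2-TZVP are single points on those geometries. What does each of these two levels do to the barrier of this step, and how high does the barrier stand at each?

For the energies, what follows is electronic energy at B3LYP-D3(BJ)/def2-SVP in the gas phase wherever nothing else is named, with each barrier counted from the separated molecules. Taking the single-point levels in turn, going from B3LYP-D3(BJ)/def2-SVP to B3LYP/def2-SVP//B3LYP-D3(BJ)/def2-SVP, in electronic energy in the gas phase, raises the barrier, counted from the separated molecules, by 6.1 kcal/mol. Next, going from B3LYP-D3(BJ)/def2-SVP to ωB97M-V/def2-TZVP//B3LYP-D3(BJ)/def2-SVP, in electronic energy in the gas phase, raises the barrier, counted from the separated molecules, by 7.4 kcal/mol. In absolute terms, the barrier in electronic energy above the separated molecules in the gas phase, always with the saddle point and the minima on both sides as optimised at B3LYP-D3(BJ)/def2-SVP, comes to 55.7 kcal/mol at B3LYP-D3(BJ)/def2-SVP, 61.8 kcal/mol at B3LYP/def2-SVP and 63.0 kcal/mol at ωB97M-V/def2-TZVP.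

Now the reaction energies. The geometry's own level yields a reaction energy in electronic energy between the separate, relaxed molecules of the two sides at B3LYP-D3(BJ)/def2-SVP in the gas phase that comes to 22.3 kcal/mol. Next comes a reaction energy in electronic energy between the separate, relaxed molecules of the two sides at B3LYP/def2-SVP//B3LYP-D3(BJ)/def2-SVP in the gas phase that comes to 21.7 kcal/mol. Last comes a reaction energy in electronic energy between the separate, relaxed molecules of the two sides at ωB97M-V/def2-TZVP//B3LYP-D3(BJ)/def2-SVP in the gas phase that comes to 18.9 kcal/mol.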